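As drawn, the reaction is `CC(=O)[CH:5]=[N+:2]=[N-:7].C[C:6]#[C:9]c1ccoc1>>CC(=O)[C@@H:5]1[N:2]=[N:7][C:9](c2ccoc2)=[C:6]1C`. The diazo carbon C5 carries an acetyl group and a hydrogen, and the alkyne carbon C6 carries a methyl group. The other alkyne carbon, C9, carries the 3-furyl ring. In the second member a difluoromethyl group replaces that ring, in the alkyne `C[C:6]#[C:9]C(F)F`; the diazo partner `CC(=O)[CH:5]=[N+:2]=[N-:7]` is the same in both. The change sits directly on C9, an atom that gains a bond: C5-C6 forms at one end of the diazo unit and N7-C9 forms at the other, and a ring of five atoms closes. C5-N2 drops to a single bond, and C6-C9 ends as a double bond of that ring.

From the structures one would expect the two groups to act on C9 in different ways. The forecaster reasoned that the 3-furyl ring could spread whatever character built up at C9 into its conjugated system. The forecaster expected the ring to narrow the frontier gap with the diazo partner from both sides. The forecaster judged that the difluoromethyl group would act only inductively and that it would offer C9 no conjugation. It reasoned that this group would deactivate the alkyne toward N7. The forecaster concluded that the 3-furyl member would have the lower barrier. It guessed a figure for the gap as well.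

What follows is electronic energy at ωB97M-V/def2-TZVP on geometries from B3LYP-D3(BJ)/def2-SVP in the gas phase, with each barrier counted from the complex of the two partners, wherever nothing else is named. The blind forecast that the 3-furyl member would have the lower barrier does not hold: the barrier in electronic energy above the complex of the two partners at ωB97M-V/def2-TZVP//B3LYP-D3(BJ)/def2-SVP in the gas phase for the 3-furyl member, 26.3 kcal/mol, is higher than that for the difluoromethyl member, 23.5 kcal/mol. On the size of the gap, the blind forecast of 2.0 kcal/mol for the gap by which the 3-furyl member would lie below the other, both barriers taken in electronic energy above the complex of the two partners at ωB97M-V/def2-TZVP//B3LYP-D3(BJ)/def2-SVP in the gas phase, came out 4.8 kcal/mol too large. Between the two members, the barrier in electronic energy above the complex of the two partners at ωB97M-V/def2-TZVP//B3LYP-D3(BJ)/def2-SVP in the gas phase of the difluoromethyl member lies 2.8 kcal/mol below that of the 3-furyl member.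

The transition states come next. In each member the reacting atoms form a ring of five atoms, and the carbonyl group on C5 is s-trans. The group on C9 sends a chemist to N7-C9 and then to C5-C6, the two bonds being made. By bond order is meant the Wiberg bond order in the IAO basis, at B3LYP-D3(BJ)/def2-SVP. Setting the two transition states side by side, the two members are about the same in the mean share of their change in bond order that the two forming bonds have made, the share of its change in bond order that C5-C6 has made, the share of its change in bond order that N7-C9 has made and the synchronicity, all at the transition state. On the position along the path, the transition state is early in both members.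

Now the products, `CC(=O)[C@@H]1N=NC(c2ccoc2)=C1C` and `CC(=O)[C@H]1N=NC(C(F)F)=C1C`. The reaction energy in electronic energy between the minima at the two ends of the path at ωB97M-V/def2-TZVP//B3LYP-D3(BJ)/def2-SVP in the gas phase for the 3-furyl member, -43.4 kcal/mol, and that for the difluoromethyl member, -44.3 kcal/mol, are about the same.

One further pair of barriers closes the comparison. The 3-furyl member has a barrier of 24.5 kcal/mol in electronic energy above the complex of the two partners at B3LYP-D3(BJ)/def2-SVP in the gas phase for the 3-furyl member. The difluoromethyl member has a barrier of 22.6 kcal/mol in electronic energy above the complex of the two partners at B3LYP-D3(BJ)/def2-SVP in the gas phase for the difluoromethyl member.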